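`Br[C:3]([CH:8]=[CH2:2])=[CH2:5].O=C1N(C2CC2)C(=O)[CH:9]=[CH:7]1`

Let us draw the ring of six reacting atoms that the saddle point closes: C2, C8, C3, C5, C9, C7 and back to C2. Four of them come from the diene `Br[C:3]([CH:8]=[CH2:2])=[CH2:5]`, where the bromine stands on C3 and the two methylene ends are C2 and C5. The other two, C7 and C9, are the ring alkene carbons of `O=C1N(C2CC2)C(=O)[CH:9]=[CH:7]1`, each next to one carbonyl group, with a cyclopropyl group on the nitrogen.

We read the bond changes straight off the drawings. C2-C7 forms and C5-C9 forms. C2-C8 drops to a single bond, and C3-C5 drops to a single bond. C7-C9 drops to a single bond as well. C8-C3 rises to a double bond, still bearing the bromine in `O=C1N(C2CC2)C(=O)[C@H:9]2[CH2:5][C:3](Br)=[CH:8][CH2:2][C@@H:7]12`. The transition state we have located is the exo one.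

Now the energies, and for them we need a convention: barriers are counted from the separated molecules; unless something else is named they are given in electronic energy, in the gas phase, at B3LYP-D3(BJ)/def2-SVP. All structures come from B3LYP-D3(BJ)/def2-SVP; the other levels are single points on them. How high is the climb at the geometry's own level, and what does the product side return? For the climb we obtain a barrier of 8.0 kcal/mol in electronic energy above the separated molecules at B3LYP-D3(BJ)/def2-SVP in the gas phase. Beside it stands a -49.5 kcal/mol reaction energy in electronic energy between the separate, relaxed molecules of the two sides at B3LYP-D3(BJ)/def2-SVP in the gas phase.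

What does the next level on our board say of the same saddle point? The single points yield a barrier of 10.9 kcal/mol in electronic energy above the separated molecules at M06-2X/6-31G(d)//B3LYP-D3(BJ)/def2-SVP in the gas phase. Set against the geometry's own level, going from B3LYP-D3(BJ)/def2-SVP to M06-2X/6-31G(d)//B3LYP-D3(BJ)/def2-SVP, in electronic energy in the gas phase, raises the barrier, counted from the separated molecules, by 2.9 kcal/mol. For the whole step we write down a -53.9 kcal/mol reaction energy in electronic energy between the separate, relaxed molecules of the two sides at M06-2X/6-31G(d)//B3LYP-D3(BJ)/def2-SVP in the gas phase.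

And the third level? Here the calculation finds a barrier of 12.1 kcal/mol in electronic energy above the separated molecules at ωB97X-D/def2-SVP//B3LYP-D3(BJ)/def2-SVP in the gas phase. The step as a whole comes with a -57.8 kcal/mol reaction energy in electronic energy between the separate, relaxed molecules of the two sides at ωB97X-D/def2-SVP//B3LYP-D3(BJ)/def2-SVP in the gas phase. As for the shift, going from B3LYP-D3(BJ)/def2-SVP to ωB97X-D/def2-SVP//B3LYP-D3(BJ)/def2-SVP, in electronic energy in the gas phase, raises the barrier, counted from the separated molecules, by 4.1 kcal/mol.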